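Start with what sits on the reacting atoms. In `CC(=O)[C:5]#[N+:4][O-:8]` an acetyl group hangs on C5, and C5, N4 and O8 run in a row, with formal plus on N4 and minus on O8. In `CN(C)C(=O)[CH:9]=[CH2:1]` the dimethylamide carbonyl sits on C9, while C1 is a bare methylene end. C5-C1 forms and O8-C9 forms, which gives `CC(=O)[C:5]1=[N:4][O:8][C@H:9](C(=O)N(C)C)[CH2:1]1`. At the saddle point the reacting atoms make a ring of five.

The forecaster reasoned that both partners carry a carbonyl group and would be electron-poor, so the pairing should push the barrier up somewhat. It reasoned that an acyl-bearing dipole should be very reactive and that the open methylene end should keep the penalty small. For the reaction energy the forecaster argued that two pi bonds would be traded for two sigma bonds with the acetyl group expected to stay conjugated, and it thought that the conjugation lost between amide and alkene would take a little back.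

Convention for these notes: the level is ωB97M-V/def2-TZVP//B3LYP-D3(BJ)/def2-SVP in the gas phase and the energies are given in electronic energy, unless something else is named; a barrier is counted from the separated molecules. For the saddle point the calculation gives an 8.4 kcal/mol barrier in electronic energy above the separated molecules at ωB97M-V/def2-TZVP//B3LYP-D3(BJ)/def2-SVP in the gas phase. On that height, the blind forecast of 11.5 kcal/mol for the barrier in electronic energy above the separated molecules at ωB97M-V/def2-TZVP//B3LYP-D3(BJ)/def2-SVP in the gas phase came out 3.1 kcal/mol too high. The product side comes with a reaction energy of -55.2 kcal/mol in electronic energy between the separate, relaxed molecules of the two sides at ωB97M-V/def2-TZVP//B3LYP-D3(BJ)/def2-SVP in the gas phase. The blind forecast of -48.0 kcal/mol for the reaction energy in electronic energy between the separate, relaxed molecules of the two sides at ωB97M-V/def2-TZVP//B3LYP-D3(BJ)/def2-SVP in the gas phase came out 7.2 kcal/mol too high.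

Now the kind of energy. With zero-point energy I get a 9.5 kcal/mol barrier in electronic energy with zero-point energy above the separated molecules at ωB97M-V/def2-TZVP//B3LYP-D3(BJ)/def2-SVP in the gas phase, and the next stop is a 9.0 kcal/mol barrier in enthalpy above the separated molecules at ωB97M-V/def2-TZVP//B3LYP-D3(BJ)/def2-SVP in the gas phase. The harmonic free energy comes out as a 22.0 kcal/mol barrier in free energy (harmonic, 1 atm) above the separated molecules at ωB97M-V/def2-TZVP//B3LYP-D3(BJ)/def2-SVP in the gas phase. Reminder on the Grimme treatment: every vibration's entropy is blended between harmonic oscillator and free rotor, leaning toward the rotor the softer the vibration is, while zero-point energy and enthalpy stay harmonic. Done that way, the same saddle point has a 23.1 kcal/mol barrier in free energy (low modes after Grimme, 1 atm) above the separated molecules at ωB97M-V/def2-TZVP//B3LYP-D3(BJ)/def2-SVP in the gas phase. Changing the standard state leaves a 21.2 kcal/mol barrier in free energy (low modes after Grimme, 1 M) above the separated molecules at ωB97M-V/def2-TZVP//B3LYP-D3(BJ)/def2-SVP in the gas phase.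

Last, the starting point of the count. The two partners can form a complex, and from there the calculation finds an 18.6 kcal/mol barrier in electronic energy above the complex of the two partners at ωB97M-V/def2-TZVP//B3LYP-D3(BJ)/def2-SVP in the gas phase.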